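`CC[C@@H:5]([CH2:6]C(F)(F)F)[N+:1](C)(C)[O-:8]>>CC/[CH:5]=[CH:6]\C(F)(F)F.C[N:1](C)[OH:8]`

`CC[C@@H:5]([CH2:6]C1CC1)[N+:1](C)(C)[O-:8]>>CC/[CH:5]=[CH:6]\C1CC1.C[N:1](C)[OH:8]`

Each of the two reactions drawn here, read from left to right, is a Cope elimination.

One group is swapped between the two drawings, and it sits on C6: the trifluoromethyl member has a trifluoromethyl group there, and the cyclopropyl member has a cyclopropyl group, a three-membered carbon ring joined to C6 through one ring carbon. Everything else is identical. Each reactant is a tertiary amine oxide. N1 carries the formal positive charge and has four bonds: two to methyl groups, one to O8, which carries the formal negative charge, and one to C5. C5 is a stereocentre with an ethyl group on it. Its neighbour C6 is a methylene carbon holding H6 and the swapped group.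

Bond changes, same for both members: H6-O8 forms, H6-C6 breaks, C5-N1 breaks, and C6-C5 rises to a double bond. Worth noting for later: the swapped group stands directly on a reacting atom, C6, and one atom along from C5. Each member gives two products. One is an alkene with the ethyl group on C5 and the swapped group on C6. The other is dimethylhydroxylamine, with N1 still holding both methyl groups and O8 now holding the former H6.

Which barrier is the lower is said only for gaps over 1.0 kcal/mol; the two barriers have the same kind of zero: the reactant at its lowest located minimum; the barriers are given in electronic energy, in the gas phase; both levels use one set of geometries, optimised at B3LYP-D3(BJ)/def2-SVP.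

The trifluoromethyl member comes to a barrier of 11.8 kcal/mol at B3LYP/def2-SVP, the cyclopropyl member to one of 15.6 kcal/mol: the two lie 3.8 kcal/mol apart, and the trifluoromethyl member has the lower barrier.

At B3LYP-D3(BJ)/def2-SVP one finds a barrier of 12.6 kcal/mol for the trifluoromethyl member and of 17.2 kcal/mol for the cyclopropyl member; the trifluoromethyl member's is the lower by 4.6 kcal/mol.

With the change of level the trifluoromethyl member's barrier moves by +0.8 kcal/mol and the cyclopropyl member's by +1.6 kcal/mol: the gap (the cyclopropyl member's barrier less the trifluoromethyl member's) goes from +3.8 kcal/mol to +4.6 kcal/mol and so moves by 0.8 kcal/mol.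

Across 65 counted pairs of 82 reactions in this class, the same change of level moves a barrier by 1.0 kcal/mol in the median and a pair's gap by 0.7 kcal/mol, sizes without sign; eight of ten gaps move by 1.8 kcal/mol or less; of the 49 pairs whose gap is called at B3LYP/def2-SVP, the order at B3LYP-D3(BJ)/def2-SVP is the same in 45, the reverse in none and too close to call in 4; this pair is among those counted.

With a further pair of the class in view, the gap at B3LYP-D3(BJ)/def2-SVP is estimated as the gap at B3LYP/def2-SVP, plus or minus 1.8 kcal/mol in eight cases of ten; against a gap's 0.7 kcal/mol, a barrier's own median move is 1.0 kcal/mol: more, but not twice as much; these numbers are on the change of level alone, not on how true either level is.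

The gap of this pair moves by 0.8 kcal/mol, which lies within the 1.8 kcal/mol that covers eight cases of ten; the pair's order holds: the trifluoromethyl member has the lower barrier at B3LYP/def2-SVP and at B3LYP-D3(BJ)/def2-SVP.

How often such an estimate holds was counted on some computed cases of the class; for further cases it may hold less often.

On the same geometries the more reliable ωB97M-V/def2-TZVP gives barriers of 19.0 kcal/mol for the trifluoromethyl member and 26.0 kcal/mol for the cyclopropyl member.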